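At the reactant end of the path, before any bond has started to change, a single molecule stands alone: `CO[B:9](OC)[CH2:2][C:3](c1ccccc1F)=[O:8]`. The whole step as drawn is `CO[B:9](OC)[CH2:2][C:3](c1ccccc1F)=[O:8]>>CO[B:9](OC)[O:8][C:3](c1ccccc1F)=[CH2:2]`, with one molecule on each side of the arrow. As drawn, from left to right, this step is a 1,3-shift of boron from carbon to oxygen in an alpha-boryl ketone.

In the reactant, B9 is a three-coordinate boron atom. It carries two methoxy groups through their oxygen atoms, and its third bond runs to C2. C2 is a methylene carbon with two hydrogens, and it links the boron to C3. C3 is the carbonyl carbon of the ketone: it is double-bonded to O8 and single-bonded to a benzene ring. That ring bears a fluorine atom on the ring carbon next to the one attached to C3, which places the fluorine ortho to the ketone group. The reacting atoms thus form the open chain B9, C2, C3, O8, and in the reactant O8 is bonded to C3 alone.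

The product, `CO[B:9](OC)[O:8][C:3](c1ccccc1F)=[CH2:2]`, holds the same atoms joined differently. One bond forms: B9-O8 is the new bond between the boron and the carbonyl oxygen. One bond breaks: B9-C2 is lost, and C2 no longer carries boron. C2-C3 rises to a double bond, which leaves C2 as a methylene end with its two hydrogens. C3-O8 drops to a single bond, and O8 now bridges C3 and B9.

Boron has three neighbours on both sides of the arrow, but their identity changes: two oxygens and one carbon in the reactant, three oxygens in the product. The ketone group is gone from the product, which is the borate ester of an enol. The carbon-carbon double bond of that enol joins the methylene end to the ring-bearing carbon. The two methoxy groups stay on B9, the benzene ring stays on C3, and the fluorine stays on its ring carbon. No hydrogen moves, and nothing is lost or taken up, so reactant and product are isomers.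

At B3LYP-D3(BJ)/def2-SVP in the gas phase: electronic energies, counted from the minimum at the reactant end of the path; a bond's progress is the share made of its change in Wiberg bond order between the path's two ends. The barrier comes to 25.4 kcal/mol, the reaction energy to -9.4 kcal/mol. The saddle point has B9-O8 at 1.60 Å (bond order 0.62) and B9-C2 at 1.86 Å (bond order 0.54). There the two forming and breaking bonds have come 51% of their way on the mean; in its class, 59 steps computed alike, the median is 52% and eight of ten lie between 49% and 54%: this step lies inside that span. These steps split at their median reaction energy, -13.4 kcal/mol: the more downhill half has its saddle points at a median of 51%, the other half at 52%: within a point of each other: in this class the two halves do not part; this step is of the less downhill half. Three classes, computed alike and ordered by their median reaction energies, each with that median and, behind it, the median of how far the bonds have come at its saddle points: 169 steps of the kind a retro-Diels-Alder loss of carbon dioxide from the bicyclic adduct of a 2-pyrone and an alkyne: -53.1 kcal/mol, 39%; this step's own class, 59 steps: -13.4 kcal/mol, 52%; 114 steps of the kind a retro-Diels-Alder loss of an alkene from a bicyclooctadiene to an arene: -5.2 kcal/mol, 51%. In 51 of every 100 steps of this step's class the bond that stands in B9-O8's place is further along at the saddle point than the one in B9-C2's, in 0 the other way round; in 49 the two are level or no call can be made; in this step B9-O8 is the further along. In this step's class the bonds have come within 3 points of the class's median in eight of ten or more of the steps: so much to allow for on a next step of the class.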